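The forecaster could see the two drawn structures, the list of bonds that change, and the method to be used. No energy, no distance and no bond order from the calculation was in front of it.

The starting material is `[H]/[N:6]=[C:1](C)\[C:8](C)=[CH:3]\O`, an open chain of four reacting atoms running N6, C1, C8, C3. N6 carries a hydrogen, C1 and C8 each carry a methyl group, and C3 carries the hydroxyl group. The product is `C[C:1]1=[C:8](C)[CH:3](O)[NH:6]1`, a ring of four atoms. To get there, C3-N6 forms as a new bond between the two chain ends. C8-C3 drops to a single bond. C1-C8 rises to a double bond. C1-N6 drops to a single bond.

The forecaster reasoned that this is a four-electron ring closure in which both chain ends would have to twist as they approach. It reasoned that the open chain would give up its conjugation and one of its double bonds for a single bond in a small ring. On that ground the forecaster expected a costly climb and a transition state shifted toward the product side. The methyl groups were expected to leave the mechanism unchanged. The forecaster thought that the hydroxyl group on C3 could ease the twist somewhat, and that this should take a little off the barrier. It reasoned that the electronegativity of nitrogen should tighten the forming bond at the transition state a little.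

Now to what the calculation gives, geometry before energy. In the transition state the reacting atoms make up a ring of four, and the path has a single stage. The calculation finds a C3-N6 distance of 2.08 Å at the transition state, to be set against a C3-N6 distance of 1.51 Å at the product end of the path.

How far along are the bonds at that point? For what comes next, the charges are IAO charges and the bond orders are of Wiberg's kind, in the IAO basis, at B3LYP-D3(BJ)/def2-SVP. The calculation gives C3-N6 with a bond order of 0.54 at the transition state, and C3-N6 has made 55% of its change in bond order. Around the rest of the ring it gives C8-C3 with a bond order of 1.21, C1-C8 with a bond order of 1.55 and C1-N6 with a bond order of 1.29. The charges on the two ends that meet start at 0.06 e on C3 at the reactant end of the path and -0.45 e on N6. At the top of the path the calculation gives 0.13 e on C3 at the transition state and -0.51 e on N6.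

Then the energies. Throughout, the level is ωB97M-V/def2-TZVP//B3LYP-D3(BJ)/def2-SVP in the gas phase and the energies are given in electronic energy, unless something else is named; a barrier is counted from the minimum at the reactant end of the path. For the ring closure the calculation gives a barrier of 44.1 kcal/mol in electronic energy above the minimum at the reactant end of the path at ωB97M-V/def2-TZVP//B3LYP-D3(BJ)/def2-SVP in the gas phase. For the step as a whole it gives a reaction energy of 14.8 kcal/mol in electronic energy between the minima at the two ends of the path at ωB97M-V/def2-TZVP//B3LYP-D3(BJ)/def2-SVP in the gas phase.

That leaves the guesses, one at a time. On the new bond, the blind forecast of 2.05 Å for C3-N6 at the transition state came out 0.03 Å too short, which counts as a hit. On the height of the climb, the blind forecast of 41.0 kcal/mol for the barrier in electronic energy above the minimum at the reactant end of the path at ωB97M-V/def2-TZVP//B3LYP-D3(BJ)/def2-SVP in the gas phase came out 3.1 kcal/mol too low. On where the transition state lies along the path, the blind forecast that the transition state would be late does not hold: the transition state is central.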